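The case under discussion is `C[O:5][C@H:9](C)[C:3](N)(O)[OH:2]>>C[O:5][C@:3](N)(O)[C@H:9](C)[OH:2]`. The steps of one class all share one pattern of changing bonds between the same elements; in this step two carbon-oxygen bonds form and two carbon-oxygen bonds break; the members are steps that start from one molecule, taken from two public data sets and computed anew. In the steps of one class the same bonds change and the same ones share an atom; the members have at most 9 non-hydrogen atoms. Four bonds change between the labelled atoms: C3-O5 forms, C9-O2 forms, C3-O2 breaks and C9-O5 breaks. The reactant is one open-chain molecule built on three carbons: a methyl group, C9 and C3. C3 stands at the end of that chain, bonded to C9, and as drawn it carries an amino group, an unlabelled hydroxy group and the hydroxy oxygen O2. C9 carries a hydrogen, the methyl group and O5, the oxygen of a methoxy group, and it bears a stereo mark in the drawing. The oxygens O2 and O5 stand on neighbouring carbons, one on each. At the saddle point the reacting atoms C3, O5, C9 and O2 form a ring of four atoms. In the product, the new C3-O5 bond puts the methoxy group on C3, next to the amino group and the remaining hydroxy group, and the new C9-O2 bond puts a hydroxy group on C9, next to its hydrogen and methyl group. C3 now bears four different substituents and a stereo mark of its own. B3LYP-D3(BJ)/def2-SVP, gas phase, for energies, geometries and harmonic frequencies alike; in this class one molecule passes through the saddle point, and both barriers count from the minimum at the reactant end of the path. The energy that vibrations keep at absolute zero, the zero-point energy, differs between starting point and saddle point: that difference is added to the electronic barrier. For this step the calculation gives 80.2 kcal/mol in electronic energy and 76.0 kcal/mol with zero-point energy: its correction is -4.2 kcal/mol. Over 127 counted steps of the class: a median correction of -3.4 kcal/mol, -4.2 kcal/mol to -2.8 kcal/mol for four in five; this step's correction lies at the lower end of that range. Taking 3.4 kcal/mol off the electronic barrier of each of these steps gave the one with zero-point energy to within 0.8 kcal/mol in at least four cases in five: the margin to keep. On this step the rule predicts 76.8 kcal/mol, the calculation finds 76.0 kcal/mol, 0.8 kcal/mol away, inside the margin.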